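Look at what sits on the reacting atoms in `C[SiH:3](C)[CH2:5][C:7](c1cccc(Br)c1)=[O:6]>>C[SiH:3](C)[O:6][C:7](c1cccc(Br)c1)=[CH2:5]`. What does the silicon carry? Si3 bears two methyl groups and one hydrogen, and its fourth bond goes to the methylene carbon C5. C5 has two hydrogens and links Si3 to C7. And C7? It is the carbonyl carbon of a ketone, joined to O6 by a double bond, and its third neighbour is a benzene ring with a bromine atom meta to C7. O6 has C7 as its one neighbour. You can read the four reacting atoms as a chain, Si3, C5, C7, O6, with silicon at one end and oxygen at the other.

The step drawn here, read from left to right, is a 1,3-shift of a silyl group from carbon to oxygen.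

Which bonds change, then? Four of them, and you can take them in pairs. At silicon, the Si3-O6 bond forms and the Si3-C5 bond breaks, and Si3 now bears O6 where it bore C5. In the middle of the chain, C5-C7 rises to a double bond and C7-O6 drops to a single bond. What do you have on the right of the arrow? It is the silyl enol ether `[CH2:5]=[C:7]([O:6][SiH:3](C)C)c1cccc(Br)c1`: O6 bridges C7 and Si3, and C5 is a terminal methylene end. What stays as drawn? The two methyl groups and the hydrogen on Si3, the ring on C7, and the bromine on that ring.

Both barriers are electronic energies in the gas phase, counted from the reactant at its lowest located minimum, on geometries from B3LYP-D3(BJ)/def2-SVP.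

This step's barrier reads 32.2 kcal/mol at B3LYP/def2-SVP and 32.8 kcal/mol at B3LYP-D3(BJ)/def2-SVP, a move by +0.6 kcal/mol.

Eight of ten of the 118 steps of its class computed alike show a move between -0.1 kcal/mol and +1.7 kcal/mol, with a median of +1.0 kcal/mol: this step lies inside that span.

Add the class's median to a barrier at B3LYP/def2-SVP: in eight of ten or more of these steps the sum lay within 1.1 kcal/mol of the barrier at B3LYP-D3(BJ)/def2-SVP; on a next step of the class allow for as much.

For this step too the sum came within the allowance: 33.2 kcal/mol, 0.4 kcal/mol from its barrier at B3LYP-D3(BJ)/def2-SVP; taken as it is, the barrier at B3LYP/def2-SVP misses that at B3LYP-D3(BJ)/def2-SVP by 0.6 kcal/mol; this step is itself among the 118 steps counted.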